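At the reactant end of the path, before any bond has started to change, the atoms stand as on the left of `[CH:3]#[N+:8][NH-:2].CC(=O)N(C)[C:1](C)=[CH2:6]>>CC(=O)N(C)[C@:1]1(C)[CH:3]=[N:8][NH:2][CH2:6]1`. As drawn, from left to right, this step is a 1,3-dipolar cycloaddition of a nitrile imine to an alkene. The nitrile imine is a chain of three atoms. C3 bears one hydrogen and is joined to N8 by a triple bond; N8 carries the formal positive charge and is joined by a single bond to N2, which carries the formal negative charge and one hydrogen. No other group stands on this chain, so each of its two ends carries a hydrogen and nothing else. The alkene has a double bond between C1 and C6. C6 is a methylene end with two hydrogens. C1 bears a methyl group and an amide nitrogen, and that nitrogen carries a methyl group of its own and an acetyl group. All the substituents of the alkene stand on C1, and the carbonyl carbon lies two bonds away from C1. Two bonds form in this step. C3-C1 joins the carbon end of the chain to the substituted alkene carbon, and N2-C6 joins the nitrogen end to the methylene end. C3-N8 drops to a double bond, and C1-C6 drops to a single bond. A single line joins N8 and N2 on both sides of the drawing, and no bond breaks as drawn. At the saddle point the reacting atoms C1, C3, C6, N2 and N8 form a ring of five atoms. The product closes a ring through C1, C3, N8, N2 and C6. In that ring C3 keeps its hydrogen and has a double bond to N8, while N2 keeps its hydrogen and stands between N8 and C6. C6 is a ring methylene between N2 and C1. C1 holds four different groups, namely the methyl group, the amide nitrogen, C3 and C6, and the product is drawn with one defined configuration at this carbon. The amide group stays outside the ring, and its nitrogen keeps its methyl and acetyl groups. The product is drawn neutral, with no formal charge on the chain atoms. How far a bond has come means the share that it has made of its change in Wiberg bond order between the path's two ends; energies are electronic, at B3LYP-D3(BJ)/def2-SVP, in the gas phase, counted from the complex of the two partners. The barrier comes to 15.6 kcal/mol, the reaction energy to -49.3 kcal/mol. At the saddle point C3-C1 measures 2.33 Å (bond order 0.27) and N2-C6 measures 2.30 Å (bond order 0.28). 28%: so far, on the mean, the two forming bonds have come at the saddle point; over 273 steps of the class, computed alike, the median is 23%, and the middle eight tenths run from 19% to 26%: this step lies over the upper end of that span. Up to a reaction energy of -56.0 kcal/mol, their median, these steps make up the more downhill half, with saddle points at a median of 22%; the other half at 25%: in this class the bonds have come less far at the saddle points of the more downhill steps; this step is of the less downhill half. Over 87 classes computed alike the classes' saddle points lie at a median of 27% in the most downhill third of the classes, by their median reaction energies (-107.9 kcal/mol to -31.5 kcal/mol), of 39% in the middle third and of 51% in the third at the uphill end (-9.5 kcal/mol to +39.7 kcal/mol); this step's class, at -56.0 kcal/mol, stands in the first third; for related steps textbooks know this direction, the more downhill the earlier the saddle point, as the Hammond postulate. Eight of ten or more of the steps of this step's class keep within 4 points of its median; allow for as much on a next step of the class; less far the more downhill that next step is.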